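Bonds to make in `Br[c:1]1o[cH:8][cH:6][cH:4]1.N#Cc1cccc([CH:7]=[O:3])c1>>N#Cc1cccc([C@@H:7]2[C@@:1]3(Br)O[C@H:8]([CH:6]=[CH:4]3)[O:3]2)c1`: C1-C7 and C8-O3 have to form, and as drawn nothing breaks outright. The rest is a reshuffling of bond orders: C7-O3 drops to a single bond, C1-C4 drops to a single bond, C6-C8 drops to a single bond, and C4-C6 rises to a double bond.

Reading the partners: in `Br[c:1]1[cH:4][cH:6][cH:8]o1`, C1 carries the bromine and sits next to the ring oxygen, and C8 is the other carbon next to that oxygen. In `N#Cc1cccc([CH:7]=[O:3])c1`, C7 is the aldehyde carbon, O3 is its oxygen, and C7 bears the benzene ring with the cyano group. In `N#Cc1cccc([C@H:7]2[O:3][C@H:8]3[CH:6]=[CH:4][C@:1]2(Br)O3)c1`, C1 keeps its bromine, the old ring oxygen bridges C1 and C8, C7 and O3 make a second bridge, and C4 and C6 make the third.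

As drawn, from left to right, this step is a hetero-Diels-Alder reaction of a diene with a heterodienophile.

The saddle point and the minima on both sides were optimised at B3LYP-D3(BJ)/def2-SVP in the gas phase, and every other level here is a single point on those geometries. At the saddle point the reacting atoms form a ring of six atoms, and the shape is endo.

Open questions: how high is the barrier at the geometry's own level? What do the other levels give for this same saddle point? On which side of zero does the reaction energy land at each of them?

What follows is electronic energy at B3LYP-D3(BJ)/def2-SVP in the gas phase, with each barrier counted from the separated molecules, wherever nothing else is named. The climb at the geometry's own level is a 21.1 kcal/mol barrier above the separated molecules, in electronic energy at B3LYP-D3(BJ)/def2-SVP in the gas phase. Between the two sides stands a reaction energy of 5.3 kcal/mol between the separate, relaxed molecules of the two sides, in electronic energy at B3LYP-D3(BJ)/def2-SVP in the gas phase.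

Now the other levels, in this order: the one with the same basis set as the geometry's level, then the two with other basis sets.

Next comes a 17.2 kcal/mol barrier above the separated molecules, in electronic energy at PBE0-D3(BJ)/def2-SVP//B3LYP-D3(BJ)/def2-SVP in the gas phase. Beside it stands a reaction energy of -2.3 kcal/mol between the separate, relaxed molecules of the two sides, in electronic energy at PBE0-D3(BJ)/def2-SVP//B3LYP-D3(BJ)/def2-SVP in the gas phase. In electronic energy in the gas phase, the change from B3LYP-D3(BJ)/def2-SVP to PBE0-D3(BJ)/def2-SVP//B3LYP-D3(BJ)/def2-SVP lowers the barrier, counted from the separated molecules, by 3.9 kcal/mol.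

The second single point gives a 19.8 kcal/mol barrier above the separated molecules, in electronic energy at M06-2X/6-31G(d)//B3LYP-D3(BJ)/def2-SVP in the gas phase. For the two sides it has a reaction energy of -2.3 kcal/mol between the separate, relaxed molecules of the two sides, in electronic energy at M06-2X/6-31G(d)//B3LYP-D3(BJ)/def2-SVP in the gas phase. In electronic energy in the gas phase, the change from B3LYP-D3(BJ)/def2-SVP to M06-2X/6-31G(d)//B3LYP-D3(BJ)/def2-SVP lowers the barrier, counted from the separated molecules, by 1.3 kcal/mol.

The last single point gives a 21.9 kcal/mol barrier above the separated molecules, in electronic energy at ωB97M-V/def2-TZVP//B3LYP-D3(BJ)/def2-SVP in the gas phase. Between the two sides it finds a reaction energy of 0.0 kcal/mol between the separate, relaxed molecules of the two sides, in electronic energy at ωB97M-V/def2-TZVP//B3LYP-D3(BJ)/def2-SVP in the gas phase. In electronic energy in the gas phase, the change from B3LYP-D3(BJ)/def2-SVP to ωB97M-V/def2-TZVP//B3LYP-D3(BJ)/def2-SVP moves the barrier, counted from the separated molecules, by 0.8 kcal/mol: the two values count as about the same.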